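Which bonds change in this step, and what sits at its reacting atoms: `C/[C:5]([CH:4]=[CH2:1])=[CH:2]\COC/[CH:7]=[CH:9]/C(F)(F)F>>C[C:5]1=[CH:4][CH2:1][C@@H:9](C(F)(F)F)[C@@H:7]2COC[C@H:2]12`?

As drawn, from left to right, this step is an intramolecular Diels-Alder reaction.

C9 carries the trifluoromethyl group and one hydrogen, and it is double-bonded to C7. C7 carries one hydrogen and a methylene group, and that methylene group leads through the ether oxygen and a second methylene group to C2. C2 is double-bonded to C5, which bears a methyl group. C1 is a bare methylene end, double-bonded to C4. The reactant is a single open-chain ether: the diene runs over C1, C4, C5 and C2, the C7-C9 double bond stands at the far end of the tether, and the oxygen lies in the middle of that tether.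

The product is a single bicyclic ether. A six-membered carbon ring shares one edge with a five-membered ring that holds the ether oxygen, and that shared edge is the C2-C7 bond. Two bonds are new on the product side: C1-C9 forms and C2-C7 forms. No bond between two atoms is lost outright. C1-C4 drops to a single bond, C5-C2 drops to a single bond, C9-C7 drops to a single bond, and C4-C5 rises to a double bond. C2, C7 and C9 are stereocentres in the product as drawn, and the trifluoromethyl group stands on C9, next to the ring-fusion carbon C7.

The class is one in which one molecule becomes another; for both reaction energies the reactant side's energy is taken off the product side's: a difference between the reactant and the product, each at its lowest located minimum; the geometries, the harmonic frequencies and the energies all come from one level, B3LYP-D3(BJ)/def2-SVP in the gas phase. A correction of +3.7 kcal/mol leads from this step's reaction energy of -39.8 kcal/mol in electronic energy to -36.1 kcal/mol with zero-point energy. With the count of molecules unchanged no vibration is won from free motion or lost to it; each vibration holds zero-point energy even at absolute zero, and the correction comes from how stiff the vibrations are on either side. Across all classes, over 14,077 computed steps in which one molecule becomes another (none larger than 26 non-hydrogen atoms), the median of the corrections is 0.0 kcal/mol and four in five fall between -0.9 kcal/mol and +1.8 kcal/mol; for any such step of a class not counted here the electronic reaction energy stands as the estimate; margin 1.8 kcal/mol. The 360 steps counted for this class have their median correction at +4.1 kcal/mol, and four in five of the corrections lie between +3.6 kcal/mol and +4.6 kcal/mol; the step told here stands inside that range. The finer rule puts the reaction energy with zero-point energy of a further step of the class at its electronic reaction energy plus 4.1 kcal/mol, margin 0.5 kcal/mol, that range's farthest reach from its median; the two margins come from how far the corrections scatter; the error of the level itself is in neither. On this step the coarser rule adds nothing: -39.8 kcal/mol against -36.1 kcal/mol computed, 3.7 kcal/mol apart, outside the coarser rule's margin of 1.8 kcal/mol. With the class's median instead, -39.8 kcal/mol plus 4.1 kcal/mol makes -35.7 kcal/mol, 0.4 kcal/mol away from the computed -36.1 kcal/mol, inside the class's margin of 0.5 kcal/mol; the nearer estimate is the class's.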